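`COC(=O)O[C:2]1=[C:6](C)[C@H:7]2CC[C@@H:5]1[C:8]2=[O:1]`

C7-C8 and C5-C8: find these two bonds in the reaction as drawn, `COC(=O)O[C:2]1=[C:6](C)[C@H:7]2CC[C@@H:5]1[C:8]2=[O:1]>>COC(=O)O[C:2]1=[CH:5]CC[CH:7]=[C:6]1C.[C-:8]#[O+:1]`. The step drawn here, read from left to right, is a cheletropic loss of carbon monoxide from a cyclic ketone to a diene. What happens to those two bonds? Both break, and no new bond joins two atoms that were apart. What do you have on the left? A bicyclic ketone in which C5 and C7 are the bridgeheads, each bearing one hydrogen. Three bridges link them: the carbonyl carbon C8, with O1 on it; two methylene groups; and C2 and C6, joined by a double bond. C2 carries the oxygen of a methyl carbonate group, and C6 carries a methyl group. What do you have on the right? You have two molecules. One is carbon monoxide, with C8-O1, a double bond in the ketone, now drawn triple, a formal negative charge on C8 and a formal positive charge on O1. The other is a six-membered ring with two carbon-carbon double bonds. Where do you find those double bonds? C2-C5 rises to a double bond, C7-C6 rises to a double bond, and C6-C2 drops to a single bond. Reaction energies are differences between the separate, relaxed molecules of the two sides; electronic energies in the gas phase are used throughout; the two levels differ in how the energy is computed, not in the structures: the geometries are those of B3LYP-D3(BJ)/def2-SVP. This step's reaction energy reads 6.9 kcal/mol at M06-2X/def2-TZVP and 9.5 kcal/mol at ωB97M-V/def2-TZVP: a shift of +2.6 kcal/mol. Over 454 counted steps of this class, the median shift is +1.8 kcal/mol and eight of ten fall between +1.0 kcal/mol and +2.6 kcal/mol; this step, one of those counted, lies at the upper end of that span. For a further step in this class, add 1.8 kcal/mol to its reaction energy at M06-2X/def2-TZVP to estimate the one at ωB97M-V/def2-TZVP, give or take 0.8 kcal/mol (how far that span reaches from its median); what the margin covers is the shift's spread among the counted steps, not the error of either level. Worked on this step, 6.9 kcal/mol plus 1.8 kcal/mol makes 8.7 kcal/mol; the calculation at ωB97M-V/def2-TZVP has 9.5 kcal/mol, a gap of 0.8 kcal/mol, inside the margin.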